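Consider first what the drawn structures place around the reacting atoms. In `CCOC(=O)[C:6]#[N+:4][O-:8]` an ethyl ester group sits on C6, and C6 is triply bonded to N4; N4 bears a formal positive charge, and O8, bonded to N4, a formal negative one. In `CN(C)[C:2]#[N:9]` a dimethylamino group sits on C2, and C2 is triply bonded to N9, a terminal nitrogen with no substituent of its own. The product `CCOC(=O)[c:6]1[n:4][o:8][c:2](N(C)C)[n:9]1` contains a five-membered ring. That ring runs through C6, N4, O8, C2 and N9, with the ester group still on C6 and the dimethylamino group still on C2, and the formal charges on N4 and O8 are gone. Two new bonds close it: C6-N9 joins the carbon that bears the ester group to the cyano nitrogen, and O8-C2 joins the oxygen to the carbon that bears the dimethylamino group.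

The step drawn here, read from left to right, is a 1,3-dipolar cycloaddition of a nitrile oxide to a cyano group.

The drawing settles the connectivity; the height of the path and the sequence of the two new bonds remain open. The setting, unless another is named: electronic energy, B3LYP-D3(BJ)/def2-SVP, the gas phase, with a barrier measured from the complex of the two partners. By bond order is meant the Wiberg bond order in the IAO basis, by charge the IAO charge.

The pairs to look at are C6 and N9, and O8 and C2. In the calculation, once 1% of the stretch of the path in which the bonds change lies behind, the electronic energy at B3LYP-D3(BJ)/def2-SVP in the gas phase has come to 12.5 kcal/mol above the complex of the two partners; C6-N9 measures 2.29 Å (bond order 0.09), O8-C2 measures 2.81 Å (0.04).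

Where does the transition state lie? On the computed path, the transition state lies at 22% of the stretch of the path in which the bonds change. How high does it stand? The calculation gives a 16.8 kcal/mol barrier above the complex of the two partners, in electronic energy at B3LYP-D3(BJ)/def2-SVP in the gas phase. Beside it stands a 19.1 kcal/mol barrier above the complex of the two partners, in electronic energy at ωB97M-V/def2-TZVP//B3LYP-D3(BJ)/def2-SVP in the gas phase. How far have the bond changes come there? Judged by how far the bond changes have come at the transition state, 19% on average (under 40% early, over 60% late), the transition state is early; the per cent of the stretch says where it lies on the way, which is another measure. The path has a single stage.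

Do C6-N9 and O8-C2 change in one movement or one after the other? Along the path O8-C2 lags behind C6-N9. At which points of the path does each pass the midpoint of its change? C6-N9 is half changed at 36% of the stretch of the path in which the bonds change, and O8-C2 is half changed at 71% of that stretch.

The atoms to look at next are again O8 and C2, beside C6 and N9. Then, once 74% of the stretch of the path in which the bonds change lies behind, the electronic energy at B3LYP-D3(BJ)/def2-SVP in the gas phase has come to 17.9 kcal/mol below the complex of the two partners; C6-N9 measures 1.41 Å (bond order 1.09), O8-C2 measures 1.90 Å (0.59). At 74% of that stretch the path is not yet at its end: the energy there lies 36.8 kcal/mol above the minimum at the product end of the path. The calculation finds a reaction energy that comes to -54.7 kcal/mol between the minima at the two ends of the path, in electronic energy at B3LYP-D3(BJ)/def2-SVP in the gas phase.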